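Eyes on the board, please: `C[C:7]1(C)[C:3](=O)[O:5][C@H:1]1c1ccccc1Cl>>C[C:7](C)=[C:3]=O.Clc1ccccc1[CH:1]=[O:5]`. The forecaster thought of a four-membered lactone ring coming apart into two fragments. Before we follow that thought, read the ring with me. C7 carries two methyl groups and is joined to C3. C3 carries the carbonyl oxygen and is joined to O5. O5 is joined to C1, and C1 carries the chlorinated benzene ring and a hydrogen. C1 is also joined to C7, and that closes the ring.

The step drawn here, read from left to right, is a [2+2] cycloreversion of a beta-lactone to a ketene and a carbonyl compound.

Which bonds change? Two bonds break: C7-C1 and O5-C3. C7-C3 rises to a double bond in the ketene. C1-O5 rises to a double bond in the aldehyde.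

Now put yourself where the forecaster stood, with structures and nothing else. How hard should this step be? The forecaster reasoned that a four-centre fragmentation with no catalyst should be hard work. It reasoned that opening the ring would pay back too little of the cost.

And how should the two breaking bonds share the work? The forecaster pictured incipient positive charge on C1 as C7-C1 breaks. It argued that the lone pairs of O5 and the aryl ring would stabilise that charge. It reasoned that incipient negative charge on C7 would spread onto the carbonyl at C3. The forecaster concluded that C7-C1 should be the bond further along in breaking at the transition state. It expected O5-C3 to trail with only a partial stretch, since an ester-type carbon-oxygen bond should be strong.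

What should the saddle point look like as a whole? The forecaster reasoned that one bond would be far along and the other only partly broken. It argued that the ketene would not yet be linear and that the aldehyde would not yet be planar. It concluded that the transition state should be central.

Now open the calculation and take these questions one at a time. What kind of path do you get? The path runs in one stage.

Begin with the intact ring, so that you have something to measure against. The optimised lactone has a C7-C1 distance of 1.57 Å at the reactant end of the path and an O5-C3 distance of 1.37 Å.

Where has the carbon-carbon bond of the ring got to at the top of the path? The structure there shows a C7-C1 distance of 2.29 Å at the transition state. The forecast of 2.25 Å for C7-C1 was 0.04 Å too short, which counts as a hit.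

And the carbon-oxygen bond of the ring? In the same structure you find an O5-C3 distance of 1.87 Å. The forecast of 1.75 Å for O5-C3 was 0.12 Å too short, which counts as a hit.

Lengths alone tell you only part of the story, so let us look at the bonding too. For that you need one convention. The charges are IAO charges and the bond orders are of Wiberg's kind, in the IAO basis, at B3LYP-D3(BJ)/def2-SVP.

Write the breaking bonds on the board: the saddle point has C7-C1 with a bond order of 0.28 at the transition state and O5-C3 with a bond order of 0.37. Beside them go C7-C3 with a bond order of 1.34 and C1-O5 with a bond order of 1.34.

How far along the way from ring to fragments is that? Put each bond on its own scale. C7-C1 has made 71% of its change in bond order, and O5-C3 has made 65% of its change in bond order. The two breaking bonds have made 68% of their change in bond order on average. As for the look of the saddle point, the blind forecast that the transition state would be central does not hold: this is a late transition state.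

That leaves the energy, and here you need the ground rules for every figure that comes next. The level is ωB97M-V/def2-TZVP//B3LYP-D3(BJ)/def2-SVP in the gas phase and the energies are given in electronic energy, unless something else is named; a barrier is counted from the reactant at its lowest located minimum.

What separates the two ends of the step? Between the lactone and its two fragments the calculation places a 37.7 kcal/mol reaction energy in electronic energy between the separate, relaxed molecules of the two sides at ωB97M-V/def2-TZVP//B3LYP-D3(BJ)/def2-SVP in the gas phase.

And how high is the climb itself? Read the next figures from left to right, and keep your eye on the last one. With the saddle point and the minima on both sides kept as optimised at B3LYP-D3(BJ)/def2-SVP, the barrier in electronic energy above the reactant at its lowest located minimum in the gas phase comes to 53.4 kcal/mol at B3LYP-D3(BJ)/def2-SVP, 52.5 kcal/mol at B3LYP-D3(BJ)/6-31G(d), 58.9 kcal/mol at M06-2X/6-311+G(d,p), 61.3 kcal/mol at ωB97X-D/def2-TZVP and 59.9 kcal/mol at ωB97M-V/def2-TZVP. The blind forecast of 44.0 kcal/mol for the barrier in electronic energy above the reactant at its lowest located minimum at ωB97M-V/def2-TZVP//B3LYP-D3(BJ)/def2-SVP in the gas phase was 15.9 kcal/mol too low.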